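The forecaster saw the drawn structures, the bonds that change, the method and the medium; it saw no energy, no distance and no bond order. The open reactant `O[C:2](O)=[CH:6][N:4]=[CH2:8]` is a chain of four reacting atoms. C2 carries two hydroxyl groups and is drawn with a double bond to C6. C6 is joined by a single bond to N4, and N4 is drawn with a double bond to the methylene carbon C8. The product `O[C:2]1(O)[CH2:8][N:4]=[CH:6]1` is a four-membered ring. Reading one drawing against the other gives the bookkeeping: C2-C8 forms and joins the two ends of the chain, C2-C6 drops to a single bond, C6-N4 rises to a double bond, and C8-N4 drops to a single bond. No bond of the chain is cut.

The forecaster reasoned that joining the two chain ends into a small ring with a double bond inside it should cost energy against the open conjugated chain. It reasoned that a step of this kind should have a transition state close to the ring in character, and it therefore expected a late one. The forecaster argued that the two hydroxyl groups would push electron density toward C2 (mistakenly, since they enrich the far alkene carbon, C6, instead), while C8 was thought to be the electrophilic end of its double bond to nitrogen. It expected this supposed polarity to take something off the barrier of the corresponding all-carbon closure. Against that relief the forecaster assumed a cost for bending both chain ends out of their flat arrangement. For the new bond it expected the usual partial-bond distance of such a closure, and it thought that the two hydroxyl groups on C2 might stretch that distance slightly.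

The geometry comes before the energy. At the saddle point the reacting atoms form a ring of four atoms, and the optimised structure has C2-C8 at 2.18 Å at the transition state. The forecast of 2.10 Å for C2-C8 is 0.08 Å shorter than the calculated value and counts as a hit. For reference, the closed ring has C2-C8 at 1.58 Å at the product end of the path.

The height of the climb needs a convention: energies are given in electronic energy at M06-2X/def2-TZVP//B3LYP-D3(BJ)/def2-SVP in the gas phase, unless something else is named, and a barrier is counted from the minimum at the reactant end of the path. The calculation finds a barrier in electronic energy above the minimum at the reactant end of the path at M06-2X/def2-TZVP//B3LYP-D3(BJ)/def2-SVP in the gas phase that comes to 43.1 kcal/mol. On this height, the blind forecast of 38.0 kcal/mol for the barrier in electronic energy above the minimum at the reactant end of the path at M06-2X/def2-TZVP//B3LYP-D3(BJ)/def2-SVP in the gas phase lies 5.1 kcal/mol under the calculated value. The ring itself lies at a reaction energy in electronic energy between the minima at the two ends of the path at M06-2X/def2-TZVP//B3LYP-D3(BJ)/def2-SVP in the gas phase that comes to 7.7 kcal/mol.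

What remains is how far the bonds have come at the saddle point. For this question the charges are IAO charges and the bond orders are of Wiberg's kind, in the IAO basis, at B3LYP-D3(BJ)/def2-SVP. The forming bond shows a C2-C8 bond order of 0.49 at the transition state, and C2-C8 has made 47% of its change in bond order. Along the rest of the chain stand a C2-C6 bond order of 1.15, a C6-N4 bond order of 1.66 and a C8-N4 bond order of 1.29. The path runs in one stage. As to the place of the saddle point on that path, the blind forecast that the transition state would be late does not hold: the transition state is central.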